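Start at the reactant end of the path, where every bond still stands as drawn on the left of this equation: `C[C@H:4]1[CH2:5][C:1](C2CC2)=[N:8]1>>C/[CH:4]=[N:8]\[C:1](C1CC1)=[CH2:5]`.

The step drawn here, read from left to right, is a four-electron ring opening of a 1-azetine.

I take the left side atom by atom, the way I read any substrate on a scheme. The reactant `C[C@H:4]1[CH2:5][C:1](C2CC2)=[N:8]1` is a four-membered ring of three carbons and one nitrogen, running C1, C5, C4, N8 and back to C1. C1 and N8 share the double bond of that ring. C1 carries a cyclopropyl group and no hydrogen. C5 is a plain methylene, with two hydrogens and nothing else, and it sits between C1 and C4. C4 carries a methyl group and one hydrogen, and it is the stereocentre of the molecule. N8 has no substituent at all: its only neighbours are C1 and C4.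

Now the right side, `[CH2:5]=[C:1](/[N:8]=[CH:4]\C)C1CC1`. This is an open chain. Reading along it, there is the methyl group, then C4 with its one hydrogen, then N8, then C1 with the cyclopropyl group, and C5 as a terminal methylene. Count the atoms and nothing has gone missing: one molecule becomes one isomer, with no partner and no leaving group.

The bookkeeping between the two sides is short. C5-C4 breaks, and that is the one bond lost in the step. No new bond forms between atoms that were apart. The other three changes lie in bonds that stay in place: C5-C1 rises to a double bond, N8-C4 rises to a double bond, and C1-N8 drops to a single bond. The nitrogen ends up in the middle of the chain, with a double bond to C4 and a single bond to C1. C4 now has three neighbours and is a stereocentre no longer. The methyl group and the cyclopropyl group stay on the atoms that carried them, and the cyclopropyl group is drawn the same on both sides.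

How far a bond has come means the share that it has made of its change in Wiberg bond order between the path's two ends; energies are electronic, at B3LYP-D3(BJ)/def2-SVP, in the gas phase, counted from the minimum at the reactant end of the path. This step's barrier is 37.7 kcal/mol and its reaction energy -3.8 kcal/mol. The saddle point in numbers: C5-C4 2.16 Å (bond order 0.55). There the breaking bond has come 47% of its way; in its class, 284 steps computed alike, the median is 46% and eight of ten lie between 44% and 50%: this step lies inside that span. Cut in two at their median reaction energy, -6.2 kcal/mol, these steps part so: the more downhill half has its saddle points at a median of 45%, the other half at 47%: in this class the bonds have come less far at the saddle points of the more downhill steps; this step is of the less downhill half. The 87 classes computed alike, cut in three by their median reaction energies: in the most downhill third (-107.9 kcal/mol to -31.5 kcal/mol) the classes' saddle points lie at a median of 27%, in the middle third at 39%, in the third at the uphill end (-9.5 kcal/mol to +39.7 kcal/mol) at 51%; this step's class, at -6.2 kcal/mol, is of the last third; for related steps textbooks know this direction, the more downhill the earlier the saddle point, as the Hammond postulate. A next step of this step's class has 4 points to allow for around the class's median: eight of ten or more of its steps keep within that; less far the more downhill that next step is.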